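`CC[C@@:1]1(c2ccc([N+](=O)[O-])cc2)[CH2:3][C:6](=O)[O:9]1`

C3-C6 and C1-O9 are the two bonds to look for, and C3-C1 and O9-C6 are the two to watch beside them: `CC[C@@:1]1(c2ccc([N+](=O)[O-])cc2)[CH2:3][C:6](=O)[O:9]1>>CC[C:1](c1ccc([N+](=O)[O-])cc1)=[CH2:3].O=[C:6]=[O:9]`. As drawn, from left to right, this step is a loss of carbon dioxide from a beta-lactone ([2+2] cycloreversion to an alkene).

What is the reactant? It is a four-membered ring of C1, C3, C6 and O9, and its four ring bonds are the very four you have just met. What does each ring atom carry? C6 is the carbonyl carbon: it holds a doubly bonded oxygen outside the ring, and it is joined to C3 on one side and to the ring oxygen O9 on the other. C3 is a plain methylene group with two hydrogens. C1 has no hydrogen: it bears an ethyl group and a phenyl ring, and that phenyl ring carries a nitro group at the position opposite C1. With O9 and C3 that makes four different groups, and C1 is a stereocentre as drawn.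

Now take the ring apart. C3-C6 breaks, and C1-O9 breaks. These are opposite sides of the ring, so it opens into two fragments, one holding C1 and C3, the other holding C6 and O9. The nitro group and the ethyl group stand alike on both sides of the arrow.

What is new in the products? C3-C1 rises to a double bond, and C1 and C3 are now the two ends of an alkene: C3 is a terminal methylene, and C1 bears the ethyl group and the nitrophenyl ring and is a stereocentre no longer. O9-C6 rises to a double bond as well, and C6 now bears two doubly bonded oxygens, O9 and the former carbonyl oxygen, as carbon dioxide.

Counted from the reactant at its lowest located minimum: electronic energies, gas phase, geometries from B3LYP-D3(BJ)/def2-SVP throughout. Between B3LYP-D3(BJ)/def2-SVP and B3LYP-D3(BJ)/def2-TZVP this step's barrier moves by -3.7 kcal/mol: from 34.3 kcal/mol to 30.6 kcal/mol. Its class, 166 steps computed alike, has a median of -3.1 kcal/mol for that change, with eight of ten from -3.9 kcal/mol to -2.3 kcal/mol: this step lies inside that span. For a next step of this class computed alike: add the class's median to the barrier at B3LYP-D3(BJ)/def2-SVP and allow for 0.8 kcal/mol: so near the sum came to the barrier at B3LYP-D3(BJ)/def2-TZVP in eight of ten or more of these steps. On this step itself 34.3 kcal/mol with the median added gives 31.2 kcal/mol, 0.6 kcal/mol from the 30.6 kcal/mol at B3LYP-D3(BJ)/def2-TZVP: within that allowance. This step's barrier is better taken from ωB97M-V/def2-TZVP, which on the same geometries gives 41.0 kcal/mol.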